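`C[Si:2](C)(C)[N:8](c1cccc(F)c1)[CH:7]=[O:3]`

What happens to the trimethylsilyl group of this molecule when it changes its place, and how firm is the number for the barrier of that step?

Start with what sits around the reacting atoms as drawn. Si2 carries three methyl groups and has N8 as its fourth neighbour. N8 bears two further groups: a phenyl ring with fluorine in the meta position, and a formyl group, whose carbon C7 holds one hydrogen and a double bond to O3. Neither side of the reaction carries a formal charge. The whole reaction, with labels on the reacting atoms, is `C[Si:2](C)(C)[N:8](c1cccc(F)c1)[CH:7]=[O:3]>>C[Si:2](C)(C)[O:3]/[CH:7]=[N:8]/c1cccc(F)c1`. As drawn, from left to right, this step is a 1,3-shift of a silyl group from nitrogen to oxygen.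

Now take the chain of three atoms N8, C7 and O3. Silicon stands at one end of that chain on the left of the arrow and at the other end on the right. Si2-N8 breaks and Si2-O3 forms. Along the chain, N8-C7 rises to a double bond, and C7-O3 drops to a single bond. The three methyl groups stay on Si2 and the hydrogen stays on C7, while the fluorine and the phenyl ring take part in no change of bond. Silicon has four neighbours on both sides of the arrow, three of them methyl carbons. In the product `C[Si:2](C)(C)[O:3]/[CH:7]=[N:8]/c1cccc(F)c1`, O3 bears the trimethylsilyl group, and N8, with silicon gone, bears only the ring and C7.

Gas phase, electronic energies, barriers from the reactant at its lowest located minimum; the geometries come from B3LYP-D3(BJ)/def2-SVP. At M06-2X/def2-TZVP this step's barrier is 19.6 kcal/mol, at ωB97M-V/def2-TZVP 18.4 kcal/mol: a move by -1.2 kcal/mol. Among the 77 steps of its class computed alike the median move is -1.3 kcal/mol; between -1.7 kcal/mol and -0.8 kcal/mol lie eight of ten: this step lies inside that span. A next step of this class computed alike: its barrier at M06-2X/def2-TZVP plus the class's median, give or take 0.5 kcal/mol, is what to expect at ωB97M-V/def2-TZVP: it held in eight of ten or more of these steps. For this step too the sum came within the allowance: 18.3 kcal/mol, 0.1 kcal/mol from its barrier at ωB97M-V/def2-TZVP.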